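`C[S@:1](=[O:9])[CH2:2][CH2:7]c1ccc(Br)cc1`

As drawn, sulfur S1 carries three groups: a methyl group, the oxygen O9 and the methylene carbon C2, and the drawing specifies its configuration. Next to C2 stands C7, a second methylene carbon, which bears the hydrogen H7 and a benzene ring with a bromine para to the chain. The whole step reads `C[S@:1](=[O:9])[CH2:2][CH2:7]c1ccc(Br)cc1>>C[S:1][OH:9].Brc1ccc([CH:7]=[CH2:2])cc1`. The step drawn here, read from left to right, is a sulfoxide syn elimination. One neutral molecule stands on the left and two neutral molecules on the right, and none of the three carries a formal charge as drawn. The reacting atoms lie along one connected chain: O9 is bonded to S1, S1 to C2, C2 to C7, and C7 to H7. Oxygen O9 stands at one end of this chain and H7 at the other, with S1, C2 and C7 between them. Five bonds change: one forms, two break, and two change their order. The H7-C7 bond breaks and the new H7-O9 bond forms, so H7 passes from carbon to oxygen. H7 is one of the two hydrogens on C7, and the other stays there. The C2-S1 bond breaks, which separates the sulfur fragment from the carbon chain. C7-C2, a single bond as drawn in the reactant, rises to a double bond, and S1-O9, a double bond as drawn, drops to a single bond. The sulfur product is methanesulfenic acid: S1 now bears the methyl group and O9, and O9 now bears the former H7. The carbon product is para-bromostyrene: C7 now bears the ring, one hydrogen and the double bond to C2, and C2 is a terminal methylene. Both barriers are electronic energies in the gas phase, counted from the reactant at its lowest located minimum, on geometries from B3LYP-D3(BJ)/def2-SVP. At B3LYP-D3(BJ)/def2-SVP this step's barrier is 23.6 kcal/mol, at ωB97M-V/def2-TZVP 34.5 kcal/mol: a move by +10.9 kcal/mol. Its class, 48 steps computed alike, has a median of +12.1 kcal/mol for that change, with eight of ten from +10.3 kcal/mol to +13.9 kcal/mol: this step lies inside that span. For a next step of this class computed alike: add the class's median to the barrier at B3LYP-D3(BJ)/def2-SVP and allow for 1.8 kcal/mol: in eight of ten or more of these steps the sum lay that near the barrier at ωB97M-V/def2-TZVP. This step's own sum, 35.7 kcal/mol, misses its barrier at ωB97M-V/def2-TZVP by 1.2 kcal/mol: within the allowance; taken as it is, the barrier at B3LYP-D3(BJ)/def2-SVP misses that at ωB97M-V/def2-TZVP by 10.9 kcal/mol; this step is one of the 48 steps counted.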